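In `C[CH:2]=[C:1]=O.Fc1ccc([CH:8]=[O:9])cc1>>C[C@@H:2]1[C:1](=O)[O:9][C@H:8]1c1ccc(F)cc1` two bonds have to be made, C2-C8 and C1-O9, and two bonds lose a bond order: C2-C1 drops to a single bond, and C8-O9 drops to a single bond. As drawn, from left to right, this step is a [2+2] cycloaddition of a ketene with a carbonyl compound to a beta-lactone. The ketene, `C[CH:2]=[C:1]=O`, is a short cumulated chain: C2 is double-bonded to C1, and C1 is double-bonded to an oxygen atom that bears no label. C2 carries a methyl group and one hydrogen atom, and C1 carries no substituent beyond its two double bonds. The carbonyl compound, `[O:9]=[CH:8]c1ccc(F)cc1`, is an aldehyde. Its C8 carries one hydrogen atom and a benzene ring and is double-bonded to O9; on that six-membered ring a fluorine atom stands para to C8. Each new bond joins one atom of the ketene to one atom of the aldehyde: the methyl-bearing carbon C2 pairs with the aldehyde carbon C8, and the ketene's middle carbon C1 pairs with the aldehyde oxygen O9. The unlabelled oxygen atom, the methyl group and the fluorinated ring take part in none of these bond changes. New in the product, `C[C@@H:2]1[C:1](=O)[O:9][C@H:8]1c1ccc(F)cc1`, is a four-membered ring of C2, C1, O9 and C8, in which C1 bears the unlabelled oxygen atom as an exocyclic carbonyl group. C2 now bears the methyl group and its hydrogen atom, C8 the fluorinated ring and its hydrogen atom, and both are drawn as stereocentres with a defined configuration. Geometries from B3LYP-D3(BJ)/def2-SVP; on them electronic energies in the gas phase, barriers from the separated molecules. The barrier of this step: 15.4 kcal/mol at B3LYP-D3(BJ)/def2-SVP; 22.1 kcal/mol at ωB97M-V/def2-TZVP; the move, +6.7 kcal/mol. For that change the class's median is +4.8 kcal/mol over 357 steps computed alike; eight of ten lie between +3.5 kcal/mol and +6.6 kcal/mol; this step lies over the upper end of that span. Add the class's median to a barrier at B3LYP-D3(BJ)/def2-SVP: in eight of ten or more of these steps the sum lay within 1.8 kcal/mol of the barrier at ωB97M-V/def2-TZVP; on a next step of the class allow for as much. This step's own sum, 20.2 kcal/mol, misses its barrier at ωB97M-V/def2-TZVP by 1.9 kcal/mol: more than the allowance.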